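Let us put the step on the board, `Fc1c(F)c(F)c([C:3]#[N+:4][N-:6][C:8](c2ccccc2)=[O:7])c(F)c1F>>Fc1c(F)c(F)c(-[c:3]2[o:7][c:8](-c3ccccc3)[n:6][n:4]2)c(F)c1F`, and go through the bonds one at a time. C3-O7 is the one new bond. C8-O7 drops to a single bond, N6-C8 rises to a double bond, and C3-N4 goes from a triple bond to a double bond as drawn. On the left we have an open chain running C3, N4, N6, C8, O7, with a formal plus on N4 and a formal minus on N6. C3 carries the pentafluorophenyl ring and C8 carries the phenyl ring. O7 bonds back to C3, so a ring closes, and on the right both formal charges are gone. The new ring has five members: two carbons, two nitrogens and one oxygen.

The step drawn here, read from left to right, is a ring closure of an N-acyl nitrile imine to a 1,3,4-oxadiazole.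

How high is the saddle point between the open chain and the ring? And once we have a height, how many numbers can go by the name of barrier for this one saddle point? Before any energy goes on the board, we fix our convention: the level is ωB97M-V/def2-TZVP//B3LYP-D3(BJ)/def2-SVP in the gas phase and the energies are given in electronic energy, unless something else is named; a barrier is counted from the minimum at the reactant end of the path.

We begin with the bare electronic energy. For this ring closure, the calculation finds a 4.6 kcal/mol barrier in electronic energy above the minimum at the reactant end of the path at ωB97M-V/def2-TZVP//B3LYP-D3(BJ)/def2-SVP in the gas phase.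

Now we work through the other kinds of energy, one at a time. With the vibrations' zero-point term included, we write down a 4.2 kcal/mol barrier in electronic energy with zero-point energy above the minimum at the reactant end of the path at ωB97M-V/def2-TZVP//B3LYP-D3(BJ)/def2-SVP in the gas phase. Enthalpy comes next, and the board takes a 3.6 kcal/mol barrier in enthalpy above the minimum at the reactant end of the path at ωB97M-V/def2-TZVP//B3LYP-D3(BJ)/def2-SVP in the gas phase. For free energy with every mode harmonic, we have a 5.8 kcal/mol barrier in free energy (harmonic, 1 atm) above the minimum at the reactant end of the path at ωB97M-V/def2-TZVP//B3LYP-D3(BJ)/def2-SVP in the gas phase. Set beside the electronic value, going from electronic energy to free energy (harmonic, 1 atm) at B3LYP-D3(BJ)/def2-SVP in the gas phase raises the barrier, counted from the minimum at the reactant end of the path, by 1.2 kcal/mol.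

What happens if we stop treating the soft modes as harmonic? The treatment after Grimme gives each vibration an entropy between that of a harmonic oscillator and that of a free rotor, the softer the vibration the closer to the rotor, while zero-point energy and enthalpy stay harmonic. With that treatment, the calculation arrives at a 5.1 kcal/mol barrier in free energy (low modes after Grimme, 1 atm) above the minimum at the reactant end of the path at ωB97M-V/def2-TZVP//B3LYP-D3(BJ)/def2-SVP in the gas phase.

The standard state takes its turn now. The harmonic treatment gives a 5.8 kcal/mol barrier in free energy (harmonic, 1 M) above the minimum at the reactant end of the path at ωB97M-V/def2-TZVP//B3LYP-D3(BJ)/def2-SVP in the gas phase. Beside it, the treatment after Grimme gives a 5.1 kcal/mol barrier in free energy (low modes after Grimme, 1 M) above the minimum at the reactant end of the path at ωB97M-V/def2-TZVP//B3LYP-D3(BJ)/def2-SVP in the gas phase.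

Where does the step lead, once the ring has closed?

The step shows a -41.2 kcal/mol reaction energy in electronic energy between the minima at the two ends of the path at ωB97M-V/def2-TZVP//B3LYP-D3(BJ)/def2-SVP in the gas phase.

The calculation also has a -31.0 kcal/mol reaction energy in electronic energy between the minima at the two ends of the path at B3LYP-D3(BJ)/def2-SVP in the gas phase.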